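How strongly does the barrier of one ring closure respond when only the aldehyde partner is changed? The reaction, drawn here for the 2-furyl member, is `CS(=O)(=O)[C:7]([CH:5]=[CH2:2])=[CH2:4].c1coc(C[CH:6]=[O:8])c1>>CS(=O)(=O)[C:7]1=[CH:5][CH2:2][O:8][C@H:6](Cc2ccco2)[CH2:4]1`. All four members share the diene `[CH2:2]=[CH:5][C:7](=[CH2:4])S(C)(=O)=O`, whose C7 carries the methyl sulfone group. C2 and C4 are the two ends of the diene, C6 is the aldehyde carbon and O8 is its oxygen. In each member two bonds form, C4-C6 and C2-O8, and the reacting atoms make a ring of six atoms at the transition state. In the drawn product, C7-C5 rises to a double bond, C4-C7 and C5-C2 drop to single bonds, and C6-O8 drops to a single bond.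

What differs lies outside that ring, in the group carried by C6. In `[O:8]=[CH:6]Cc1ccco1` and `[O:8]=[CH:6]Cc1ccoc1`, C6 bears a methylene linked to a furan ring, at the ring carbon beside the oxygen in the 2-furyl member and at a ring carbon one removed from the oxygen in the 3-furyl member. In `[O:8]=[CH:6]CF` the methylene on C6 carries a fluorine, and in `O=CCC(F)F` it carries the difluoromethyl group. Sorted by the atom attached to that methylene, the 2-furyl, 3-furyl and difluoromethyl members have a carbon there and the fluoro member has a fluorine. Sorted by the elements in the group, the two furyl members make one pair and the two members bearing fluorine make another.

How high is the climb in each pair? Energies are given in electronic energy at ωB97M-V/def2-TZVP//B3LYP-D3(BJ)/def2-SVP in the gas phase and a barrier is counted from the separated molecules, unless something else is named. Within the furyl pair, the barrier in electronic energy above the separated molecules at ωB97M-V/def2-TZVP//B3LYP-D3(BJ)/def2-SVP in the gas phase for the 2-furyl member, 21.8 kcal/mol, and that for the 3-furyl member, 22.6 kcal/mol, are about the same. Within the pair bearing fluorine, the barrier in electronic energy above the separated molecules at ωB97M-V/def2-TZVP//B3LYP-D3(BJ)/def2-SVP in the gas phase for the fluoro member, 23.4 kcal/mol, is higher than that for the difluoromethyl member, 22.2 kcal/mol. The four barriers span a range of 1.6 kcal/mol between the lowest and the highest value of the barrier in electronic energy above the separated molecules at ωB97M-V/def2-TZVP//B3LYP-D3(BJ)/def2-SVP in the gas phase in the series.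

Which other quantity changes from member to member? Now the reaction energies. Ring closure in the furyl pair comes with a reaction energy of -32.8 kcal/mol in electronic energy between the separate, relaxed molecules of the two sides at ωB97M-V/def2-TZVP//B3LYP-D3(BJ)/def2-SVP in the gas phase for the 2-furyl member and with a reaction energy of -32.1 kcal/mol in electronic energy between the separate, relaxed molecules of the two sides at ωB97M-V/def2-TZVP//B3LYP-D3(BJ)/def2-SVP in the gas phase for the 3-furyl member. The pair bearing fluorine stands at a reaction energy of -33.4 kcal/mol in electronic energy between the separate, relaxed molecules of the two sides at ωB97M-V/def2-TZVP//B3LYP-D3(BJ)/def2-SVP in the gas phase for the fluoro member beside a reaction energy of -33.9 kcal/mol in electronic energy between the separate, relaxed molecules of the two sides at ωB97M-V/def2-TZVP//B3LYP-D3(BJ)/def2-SVP in the gas phase for the difluoromethyl member.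

How long are the new bonds at the saddle point? In rising order of the length of C4-C6 at the transition state: the fluoro member, 2.02 Å; the 2-furyl member, 2.10 Å, and the 3-furyl member, 2.10 Å, and the difluoromethyl member, 2.10 Å, about the same. For the carbon-oxygen bond, in rising order of the length of C2-O8 at the transition state: the 2-furyl member, 1.94 Å, and the 3-furyl member, 1.94 Å, and the difluoromethyl member, 1.95 Å, about the same; the fluoro member, 2.07 Å.

The bond orders are of Wiberg's kind, in the IAO basis, at B3LYP-D3(BJ)/def2-SVP. How evenly do C4-C6 and C2-O8 change, and how far have they come? In rising order of the synchronicity at the transition state: the fluoro member, 0.84; the difluoromethyl member, 0.97, and the 2-furyl member, 0.98, and the 3-furyl member, 0.98, about the same. At the transition state of the 3-furyl member, C4-C6 and C2-O8 are about equally far along, and at the transition state of the difluoromethyl member, C4-C6 and C2-O8 are about equally far along. Along the path, the transition state is central in all four members. The two forming bonds have made 43% of their change in bond order on average at the transition state of the 2-furyl member, and the two forming bonds have made 43% of their change in bond order on average at the transition state of the 3-furyl member. The two forming bonds have made 43% of their change in bond order on average at the transition state of the difluoromethyl member, and the two forming bonds have made 41% of their change in bond order on average at the transition state of the fluoro member.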